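What sits on the reacting atoms? Start from the drawing: `COC(=O)O[C:9]1=[C:3](C(=O)OC)[C@@H:4]2O[C@H:8]1[CH:6]=[CH:1]2>>COC(=O)O[C:9]#[C:3]C(=O)OC.o1[cH:4][cH:1][cH:6][cH:8]1`. C9 carries the oxygen of the methyl carbonate group, C3 carries a methyl ester group, and a double bond joins C9 and C3. C4 and C8 are the two bridgehead carbons. Each holds a hydrogen, and both are bonded to the ring oxygen. C4 is bonded to C1 and C8 is bonded to C6, with the other double bond between C1 and C6. Two bonds break, C4-C3 and C8-C9. The carbonate oxygen and the ester group then stand on the two ends of a triple bond, and the ring with the oxygen leaves as furan.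

The step drawn here, read from left to right, is a retro-Diels-Alder loss of an alkyne from a 7-oxanorbornadiene to a furan.

A sceptic asks where the geometries come from. The saddle point and the minima on both sides were optimised at B3LYP-D3(BJ)/def2-SVP, and every other level here is a single point on those geometries. Two things have to be known. What does each other level do to the barrier of this saddle point? And what height does each level give? Energies are given in electronic energy at B3LYP-D3(BJ)/def2-SVP in the gas phase, unless something else is named, and a barrier is counted from the reactant at its lowest located minimum.

A single check leaves the other levels open, so each level gets its own question. What of B3LYP/6-31G(d)? Set against B3LYP-D3(BJ)/def2-SVP, B3LYP/6-31G(d)//B3LYP-D3(BJ)/def2-SVP moves the barrier, counted from the reactant at its lowest located minimum, by 0.6 kcal/mol, which counts as about the same, both in electronic energy in the gas phase. And B3LYP/def2-SVP? Set against B3LYP-D3(BJ)/def2-SVP, B3LYP/def2-SVP//B3LYP-D3(BJ)/def2-SVP moves the barrier, counted from the reactant at its lowest located minimum, by 0.8 kcal/mol, which counts as about the same, both in electronic energy in the gas phase. How far does M06-2X/6-311+G(d,p) stand from the geometry's own level? Set against B3LYP-D3(BJ)/def2-SVP, M06-2X/6-311+G(d,p)//B3LYP-D3(BJ)/def2-SVP raises the barrier, counted from the reactant at its lowest located minimum, by 3.2 kcal/mol, both in electronic energy in the gas phase. Two levels remain, and each needs its own check. Set against B3LYP-D3(BJ)/def2-SVP, ωB97X-D/6-311+G(d,p)//B3LYP-D3(BJ)/def2-SVP raises the barrier, counted from the reactant at its lowest located minimum, by 6.0 kcal/mol, both in electronic energy in the gas phase. Set against B3LYP-D3(BJ)/def2-SVP, ωB97X-D/def2-SVP//B3LYP-D3(BJ)/def2-SVP raises the barrier, counted from the reactant at its lowest located minimum, by 7.5 kcal/mol, both in electronic energy in the gas phase.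

Shifts alone leave the heights open. How high is the barrier itself at each level? Starting from the geometry's own level and keeping that order, the barrier in electronic energy above the reactant at its lowest located minimum in the gas phase, always with the saddle point and the minima on both sides as optimised at B3LYP-D3(BJ)/def2-SVP, comes to 43.1 kcal/mol at B3LYP-D3(BJ)/def2-SVP, 43.7 kcal/mol at B3LYP/6-31G(d), 42.2 kcal/mol at B3LYP/def2-SVP, 46.3 kcal/mol at M06-2X/6-311+G(d,p), 49.1 kcal/mol at ωB97X-D/6-311+G(d,p) and 50.6 kcal/mol at ωB97X-D/def2-SVP.

Now the reaction energies: what lies between `COC(=O)OC1=C(C(=O)OC)[C@H]2C=C[C@@H]1O2` and the two products? The starting figure is a reaction energy in electronic energy between the separate, relaxed molecules of the two sides at B3LYP-D3(BJ)/def2-SVP in the gas phase that comes to 28.0 kcal/mol. Then comes a reaction energy in electronic energy between the separate, relaxed molecules of the two sides at B3LYP/6-31G(d)//B3LYP-D3(BJ)/def2-SVP in the gas phase that comes to 22.4 kcal/mol. Next stands a reaction energy in electronic energy between the separate, relaxed molecules of the two sides at B3LYP/def2-SVP//B3LYP-D3(BJ)/def2-SVP in the gas phase that comes to 19.4 kcal/mol. The remaining three levels need the same count. The first of them brings a reaction energy in electronic energy between the separate, relaxed molecules of the two sides at M06-2X/6-311+G(d,p)//B3LYP-D3(BJ)/def2-SVP in the gas phase that comes to 28.3 kcal/mol. The final pair consists of a reaction energy in electronic energy between the separate, relaxed molecules of the two sides at ωB97X-D/6-311+G(d,p)//B3LYP-D3(BJ)/def2-SVP in the gas phase that comes to 29.9 kcal/mol and a reaction energy in electronic energy between the separate, relaxed molecules of the two sides at ωB97X-D/def2-SVP//B3LYP-D3(BJ)/def2-SVP in the gas phase that comes to 32.2 kcal/mol.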